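Take the drawing and start with what sits at the two carbons that meet: `O=[C:1]=[CH:9]/[CH:2]=[CH:8]\[CH:7]=[CH:3]/C1OCCO1>>O=[C:1]1[CH:9]=[CH:2][CH:8]=[CH:7][C@H:3]1C1OCCO1`. The step drawn here, read from left to right, is a six-electron ring closure of a dienylketene to a cyclohexa-2,4-dienone. What does C1 carry on the left? It is the central carbon of the ketene, with a double bond to oxygen and a double bond to C9. And C3? It stands at the other end of the chain, with one hydrogen, a double bond to C7 and a dioxolane ring as its substituent, a five-membered ring joined through the carbon between its two oxygens. Between these ends you read C9, C2, C8 and C7, each with one hydrogen, and the double bond C2-C8 is drawn cis. Which bond is new on the right? C1-C3 forms and closes a ring of six carbons. Which bonds are gone? None breaks: C1-C9, C2-C8 and C7-C3 each drop to a single bond, while C9-C2 and C8-C7 each rise to a double bond. On the right, C1 is the ketone carbon of the ring, bonded to oxygen, C9 and C3. C3 carries C1, C7, one hydrogen and the dioxolane ring, and the product is drawn as a single stereoisomer at C3. A reaction energy is the difference between the minima at the two ends of the path; one set of geometries, optimised at B3LYP-D3(BJ)/def2-SVP, serves both levels; the comparison is of electronic energies in the gas phase. The reaction energy of this step is -26.5 kcal/mol at M06-2X/def2-TZVP, -28.0 kcal/mol at ωB97M-V/def2-TZVP; that is a shift of -1.5 kcal/mol. Among the 67 steps counted for this class, the median shift is -2.0 kcal/mol and eight of ten fall between -2.4 kcal/mol and -1.8 kcal/mol; among those counted, this step lies over that span. As to a further step of the class, take 2.0 kcal/mol off its reaction energy at M06-2X/def2-TZVP to estimate the one at ωB97M-V/def2-TZVP, give or take 0.4 kcal/mol, that span's farthest reach from its median; the margin is on the shift between the two levels alone, not on how accurate either level is. On this step: -26.5 kcal/mol less 2.0 kcal/mol gives -28.5 kcal/mol; the calculation at ωB97M-V/def2-TZVP has -28.0 kcal/mol; the difference, 0.5 kcal/mol, is outside the margin.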